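`O=c1o[cH:6][cH:1][cH:2][cH:4]1.CC(=O)O[CH:7]=[CH2:3]`

Read the drawing before believing anything about it. C6 carries the ring oxygen, C4 stands next to the ring carbonyl carbon, C7 carries the ester oxygen of the acetate group, and C3 is a methylene end. The ring is six atoms around, one of them oxygen, with a carbonyl group on the carbon beside that oxygen. C1 and C2 lie between C6 and C4. The reaction as drawn is `O=c1o[cH:6][cH:1][cH:2][cH:4]1.CC(=O)O[CH:7]=[CH2:3]>>CC(=O)O[C@@H:7]1[C@@H:6]2OC(=O)[C@@H:4]([CH:2]=[CH:1]2)[CH2:3]1`.

As drawn, from left to right, this step is a Diels-Alder reaction of a 2-pyrone with an alkene.

Two bonds form, C4-C3 and C6-C7. C3-C7 drops to a single bond, as do C4-C2 and C1-C6, while C2-C1 rises to a double bond. Three bridges then link C6 and C4: C1 and C2, C7 and C3, and the ring oxygen with the carbonyl carbon.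

From these structures the forecaster reasoned that neither partner was strongly activated, and it expected an ordinary thermal barrier. The forecaster argued that C3 and C4 would be the freer, better suited pair, and it expected C4-C3 to change earlier than C6-C7. It expected C6-C7 to close beyond the saddle with no intermediate, so the path should run in one continuous stage. The forecaster judged that such a barrier and a moderately exothermic product would put the transition state near the middle of the path.

For the numbers, what follows is electronic energy at B3LYP-D3(BJ)/def2-SVP in the gas phase wherever nothing else is named, with each barrier counted from the complex of the two partners. The bond orders are of Wiberg's kind, in the IAO basis.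

What separates C4 from C3, and C6 from C7, near the start of the stretch? 4% into the stretch of the path in which the bonds change, the electronic energy at B3LYP-D3(BJ)/def2-SVP in the gas phase stands at 12.5 kcal/mol above the complex of the two partners; C4-C3 is 2.60 Å long (bond order 0.06), C6-C7 is 2.66 Å long (0.05).

Where, then, does the transition state lie? The transition state lies at 48% of the stretch of the path in which the bonds change. As for how the forming bonds stand there, the blind forecast that the transition state would be central holds: the two forming bonds have made 41% of their change in bond order at the transition state, on average: by that measure (under 40% early, over 60% late) it is central; where it lies on the way, in per cent of the stretch, is another measure.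

How high does that saddle stand? The calculation gives a barrier in electronic energy above the complex of the two partners at ωB97M-V/def2-TZVP//B3LYP-D3(BJ)/def2-SVP in the gas phase that comes to 29.0 kcal/mol. Beside it stands a barrier in electronic energy above the complex of the two partners at B3LYP-D3(BJ)/def2-SVP in the gas phase that comes to 26.9 kcal/mol. The blind forecast of 22.0 kcal/mol for the barrier in electronic energy above the complex of the two partners at B3LYP-D3(BJ)/def2-SVP in the gas phase lies 4.9 kcal/mol under the calculated value.

Which bond moves ahead, C4-C3 or C6-C7? The blind forecast that C4-C3 would change before C6-C7 along the path stays open: the calculation does not settle it.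

How many stages does the path have between its two ends? The forecast that the path would run in one stage holds: the path runs in one stage.

Last, how long are C4-C3 and C6-C7 near the far end of the stretch? 95% into the stretch of the path in which the bonds change, the electronic energy at B3LYP-D3(BJ)/def2-SVP in the gas phase stands at 5.1 kcal/mol below the complex of the two partners; C4-C3 is 1.69 Å long (bond order 0.90), C6-C7 is 1.74 Å long (0.87). At 95% of that stretch the path is not yet at its end: the energy there lies 11.4 kcal/mol above the minimum at the product end of the path. The calculation finds a reaction energy in electronic energy between the minima at the two ends of the path at B3LYP-D3(BJ)/def2-SVP in the gas phase that comes to -16.5 kcal/mol. B3LYP-D3(BJ)/def2-SVP puts this step's reaction energy too high: on the same geometries ωB97M-V/def2-TZVP gives -24.2 kcal/mol.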